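Let us start with what is on the board: `CC/[CH:2]=[N+:4](/C)[CH2-:1].CO[C:7]#[C:9]C>>CC[C@@H:2]1[N:4](C)[CH2:1][C:9](C)=[C:7]1OC`. The ylide `[CH2-:1]/[N+:4](C)=[CH:2]\CC` has a methylene end at C1 and an ethyl group on C2, with a methyl group on N4 between them. The alkyne `C[C:9]#[C:7]OC` has a methyl group on C9 and a methoxy group on C7. The other member's alkyne, `C[C:9]#[C:7]CC`, has an ethyl group on C7, and nothing else differs. That is our one change, and it sits directly on C7, an atom that gains a bond. The bonds that form are C2-C7 and C1-C9, and they close a five-membered ring through N4.

The forecaster reasoned that the ylide would feed its filled orbital into the empty orbital of the alkyne. It reasoned that a more electron-poor alkyne would give a better pairing and a lower barrier. The forecaster argued that the oxygen lone pair on C7 would make the methoxy alkyne electron-rich and push charge onto C9. The forecaster reasoned that C1 would then have to bond to that carbon, and it pictured the two partners as mismatched. The forecaster expected the ethyl member to have the lower barrier, with a clear gap to the methoxy member.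

The level is ωB97M-V/def2-TZVP//B3LYP-D3(BJ)/def2-SVP in the gas phase, the energies are given in electronic energy and a barrier is counted from the separated molecules, unless something else is named. Now the order of the two members. The blind forecast that the ethyl member would have the lower barrier does not hold: the barrier in electronic energy above the separated molecules at ωB97M-V/def2-TZVP//B3LYP-D3(BJ)/def2-SVP in the gas phase for the methoxy member, 3.2 kcal/mol, is lower than that for the ethyl member, 5.0 kcal/mol. The blind forecast of 2.0 kcal/mol for the gap by which the ethyl member would lie below the other, both barriers taken in electronic energy above the separated molecules at ωB97M-V/def2-TZVP//B3LYP-D3(BJ)/def2-SVP in the gas phase, came out 3.8 kcal/mol too large. Side by side, the barrier in electronic energy above the separated molecules at ωB97M-V/def2-TZVP//B3LYP-D3(BJ)/def2-SVP in the gas phase of the methoxy member lies 1.8 kcal/mol below that of the ethyl member.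

We turn to the two transition states, each with its reacting atoms in a ring of five. The charges are IAO charges and the bond orders are of Wiberg's kind, in the IAO basis, at B3LYP-D3(BJ)/def2-SVP. The transition state is early in both members. C2-C7 is the bond that forms at the atom we changed, and we start there. C2-C7 at the transition state of the ethyl member, 2.47 Å, is longer than that bond at the transition state of the methoxy member, 2.39 Å. Now C1-C9, at the methyl end of the alkyne. C1-C9 at the transition state of the ethyl member, 2.49 Å, is shorter than that bond at the transition state of the methoxy member, 2.73 Å. Next we hold each member's two bonds against each other. C2-C7 at the transition state of the methoxy member, 2.39 Å, is shorter than C1-C9, 2.73 Å. C2-C7 at the transition state of the ethyl member, 2.47 Å, and C1-C9, 2.49 Å, are about the same, and C1-C9 and C2-C7 are about equally far along at the transition state of the ethyl member.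

What charges do the two alkyne carbons carry? The charge on C7 at the transition state of the methoxy member, 0.08 e, is more positive than that at the transition state of the ethyl member, -0.11 e. The charge on C9 at the transition state of the ethyl member, -0.09 e, is more positive than that at the transition state of the methoxy member, -0.18 e. On the ylide side, the two members are about the same in the charge on C2 and the charge on C1, all at the transition state.

Where does the step end? The methoxy member closes to `CC[C@H]1C(OC)=C(C)CN1C` and the ethyl member to `CCC1=C(C)CN(C)[C@H]1CC`. The reaction energy in electronic energy between the separate, relaxed molecules of the two sides at ωB97M-V/def2-TZVP//B3LYP-D3(BJ)/def2-SVP in the gas phase for the methoxy member, -93.3 kcal/mol, is lower than that for the ethyl member, -84.3 kcal/mol. One more comparison of barriers. The barrier in electronic energy above the separated molecules at B3LYP-D3(BJ)/def2-SVP in the gas phase for the methoxy member, 0.4 kcal/mol, is lower than that for the ethyl member, 1.9 kcal/mol.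

Does the C1-C9 distance at the transition state go along with the barrier here?

In this pair the lower barrier in electronic energy above the separated molecules at ωB97M-V/def2-TZVP//B3LYP-D3(BJ)/def2-SVP in the gas phase goes with the longer C1-C9 distance at the transition state.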